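A: Which bonds have to be made and broken in `C[N-:9][N+:6]#[C:1]C(F)(F)F.CO[CH:2]=[CH2:3]>>CO[C@@H:2]1[N:9](C)[N:6]=[C:1](C(F)(F)F)[CH2:3]1`, and what is each molecule on the two sides?

B: Two new bonds have to be made, C1-C3 and N9-C2, and no bond is broken outright. As drawn, from left to right, this step is a 1,3-dipolar cycloaddition of a nitrile imine to an alkene. On the left stand two molecules. The nitrile imine is an open chain: N9 carries a methyl group and a formal negative charge, N6 next to it carries a formal positive charge, and N6 is joined by a triple bond to C1, which carries a trifluoromethyl group. The alkene is a methyl vinyl ether, with C2 and C3 joined by a double bond. C2 carries the methoxy group and one hydrogen, and C3 is a methylene end. On the right stands one neutral molecule, with both formal charges gone. It is a ring of five atoms, two nitrogens and three carbons. In the ring, C3-C2 drops to a single bond, and C1-N6 is drawn as a double bond. C3 is now a ring methylene between C1 and C2. C2 now has four different neighbours, the methoxy oxygen, N9, C3 and its hydrogen, and is drawn as a stereocentre of one configuration.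

Reaction energies are differences between the separate, relaxed molecules of the two sides; only the level of the energy changes: the geometries are those of B3LYP-D3(BJ)/def2-SVP; the comparison is of electronic energies in the gas phase. This step's reaction energy reads -70.7 kcal/mol at B3LYP-D3(BJ)/def2-SVP and -75.1 kcal/mol at ωB97M-V/def2-TZVP; that is a shift of -4.4 kcal/mol. In this class, with 323 steps counted, shifts run from -6.4 kcal/mol to -2.9 kcal/mol in eight cases of ten, with a median of -5.1 kcal/mol; this step is among those counted and lies inside that span. As to a further step of the class, take 5.1 kcal/mol off its reaction energy at B3LYP-D3(BJ)/def2-SVP to estimate the one at ωB97M-V/def2-TZVP, with a margin of 2.2 kcal/mol (how far the span above reaches from its median); that margin is on the change of level alone. On this step: -70.7 kcal/mol less 5.1 kcal/mol gives -75.8 kcal/mol; the calculation at ωB97M-V/def2-TZVP has -75.1 kcal/mol; 0.7 kcal/mol apart, inside the margin.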